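`C[C:2]#[N+:3][CH2-:5].C[C:9](C(F)(F)F)=[CH2:7]>>C[C:2]1=[N:3][CH2:5][CH2:7][C@:9]1(C)C(F)(F)F`

`C[C:2]#[N+:3][CH2-:5].C[C:9](C=O)=[CH2:7]>>C[C:2]1=[N:3][CH2:5][CH2:7][C@:9]1(C)C=O`

The pair shown is made of two reactions of a single class: from left to right as drawn, a 1,3-dipolar cycloaddition of a nitrile ylide to an alkene each time.

The two reactions differ in the group on C9: the trifluoromethyl member carries a trifluoromethyl group there, the formyl member a formyl group. On the left-hand side of each reaction stand two molecules. One is the nitrile ylide, with a carbon-nitrogen triple bond, a formal positive charge on N3 and a formal negative charge on the methylene carbon C5. The other is an alkene with a double bond C9-C7, whose C7 is a methylene end and whose C9 bears a methyl group and the changed group. On the right-hand side stands one neutral molecule with a five-membered ring. Its ring atoms run C2, N3, C5, C7, C9 and back to C2. The right-hand side has two bonds that the left-hand side has not: C2-C9 forms and C5-C7 forms. C9-C7 drops to a single bond, and the carbon-nitrogen triple bond of the ylide is a double bond in the ring. The formal charges are gone. The changed group sits directly on C9, an atom whose bonds change: on the left on a doubly bonded alkene carbon, on the right on a ring carbon bonded to C2 and C7.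

Two reaction energies within 1.0 kcal/mol of each other are too close to call; otherwise the more negative one is named as the lower; either member's reaction energy is a difference between the separate, relaxed molecules of the two sides: right-hand side less left-hand side; the structures of reactants and products were optimised once, at B3LYP-D3(BJ)/def2-SVP, and both levels use them; neither the kind of energy nor the medium changes: each number is an electronic reaction energy in the gas phase. The trifluoromethyl member has a reaction energy of -72.9 kcal/mol at B3LYP-D3(BJ)/def2-SVP, the formyl member one of -66.6 kcal/mol, so that the trifluoromethyl member lies 6.3 kcal/mol lower. The trifluoromethyl member's reaction energy at B3LYP-D3(BJ)/def2-TZVP amounts to -66.7 kcal/mol, the formyl member's to -61.7 kcal/mol, so that the trifluoromethyl member lies 5.0 kcal/mol lower. On paper, the formyl member's reaction forwards and the trifluoromethyl member's backwards add up to an exchange, whose energy is the formyl member's reaction energy less the trifluoromethyl member's. The step from B3LYP-D3(BJ)/def2-SVP to B3LYP-D3(BJ)/def2-TZVP changes the reaction energy of the trifluoromethyl member by +6.2 kcal/mol and that of the formyl member by +4.9 kcal/mol: the difference goes from +6.3 kcal/mol to +5.0 kcal/mol, a change of 1.3 kcal/mol. In this class, where 149 pairs of 176 reactions are counted, one reaction energy shifts by 4.8 kcal/mol and a pair's difference by 0.5 kcal/mol (median sizes); in eight pairs out of ten the difference changes by 0.9 kcal/mol at most; ranking is possible at B3LYP-D3(BJ)/def2-SVP for 115 pairs: at B3LYP-D3(BJ)/def2-TZVP the ranking comes out the same in 104, opposite in none, too close to call in 11; this pair is part of that count. Given a further pair from this class, take the difference as it stands at B3LYP-D3(BJ)/def2-SVP and use that value at B3LYP-D3(BJ)/def2-TZVP: eight pairs out of ten stay within 0.9 kcal/mol; the ranking is kept in 104 of 115 ranked pairs; single reaction energies are shifted at least twice as much, 4.8 kcal/mol against 0.5 kcal/mol in the median; agreement between the two settings is counted; the accuracy of either level is a separate matter. Held against that rule, this pair's difference changes by 1.3 kcal/mol, outside the rule's 0.9 kcal/mol; the trifluoromethyl member stays the lower member, at B3LYP-D3(BJ)/def2-SVP and at B3LYP-D3(BJ)/def2-TZVP.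

How often such an estimate holds was counted on some computed cases of the class; for further cases it may hold less often.

B3LYP-D3(BJ)/def2-TZVP puts the reaction energies too high: on the same geometries ωB97M-V/def2-TZVP gives -79.1 kcal/mol for the trifluoromethyl member and -73.8 kcal/mol for the formyl member.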